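Which groups sit on or next to the reacting atoms in `CC(C)[C:4]1=[CH:2][C:5](=O)[C@H:7]1Cl>>CC(C)/[C:4]([CH:2]=[C:5]=O)=[CH:7]/Cl`? The reactant is a four-membered ring of C2, C4, C5 and C7. C4 bears the isopropyl group, the one carbon branch on the ring. C2, joined to C4 by the ring's double bond, bears a hydrogen. C5 is the carbonyl carbon, with its oxygen outside the ring. C7 bears a chlorine and a hydrogen, and it is drawn as a stereocentre. It stands between C5 and C4, and that places the chlorine next to both the carbonyl carbon and the carbon with the isopropyl group.

The step drawn here, read from left to right, is an electrocyclic ring opening of a cyclobutenone to a vinylketene.

Which bond breaks? C5-C7 breaks. This is the single bond that joins the carbonyl carbon to the carbon with the chlorine, and the ring is lost with it. The drawn product holds the same atoms, and no new link between two atoms appears. They now form an open chain that runs from the oxygen through C5, C2 and C4 to C7, with the isopropyl group as a branch at C4.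

What becomes of the bonds that stay? Three of them change their order as drawn. C5-C2 rises to a double bond. C4-C7 rises to a double bond. C2-C4 drops to a single bond. The double bond of the reactant has thus moved from one side of C4 to the other, and C5 ends with two double bonds, one to C2 and one to its oxygen. That pair of double bonds is the ketene end of the product.

Where do the groups end up? Each stays on its own carbon. C4 keeps the isopropyl group and stands at the branch point of the chain. C2 keeps its hydrogen and links the two double bonds through C4. C7 keeps its chlorine and its hydrogen at the end of the chain, and it is a stereocentre in the reactant alone.

Where between these two structures does the saddle point of this step lie?

At B3LYP-D3(BJ)/def2-SVP in the gas phase: electronic energies, counted from the minimum at the reactant end of the path; a bond's progress is the share made of its change in Wiberg bond order between the path's two ends. The barrier comes to 33.3 kcal/mol, the reaction energy to -3.2 kcal/mol. The saddle point in numbers: C5-C7 2.17 Å (bond order 0.38). The 632 steps of its class, computed alike, have a median of 59% for how far the breaking bond has come at the saddle point, and eight of ten lie between 56% and 63%; here it is 62%: this step lies at the upper edge of that span, within a point of its end. These steps split at their median reaction energy, -1.5 kcal/mol: the half with the lower reaction energies has its saddle points at a median of 58%, the other half at 60%: in this class the bonds have come less far at the saddle points of the steps with the lower reaction energies; this step is of the half with the lower reaction energies. Three classes, computed alike and ordered by their median reaction energies, each with that median and, behind it, the median of how far the bonds have come at its saddle points: 123 steps of the kind a 1,3-dipolar cycloaddition of an azomethine ylide to an alkyne: -67.2 kcal/mol, 21%; 251 steps of the kind a [2+2] cycloaddition of two ketenes to a 4-alkylidene beta-lactone (the diketene type): -30.8 kcal/mol, 33%; this step's own class, 632 steps: -1.5 kcal/mol, 59%. In this step's class the bonds have come within 4 points of the class's median in eight of ten or more of the steps: so much to allow for on a next step of the class; less far the lower that next step's reaction energy.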